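What sits on the reacting atoms? In `FC(F)(F)[C:3]#[N+:6][O-:7]` the trifluoromethyl group stands on C3, and C3 is joined to N6, which carries O7. In `COC[C:1](C(=O)OC)=[CH2:9]` C1 bears an ester group and a methoxymethyl group, and C9 is a bare methylene end. The step as drawn is `FC(F)(F)[C:3]#[N+:6][O-:7].COC[C:1](C(=O)OC)=[CH2:9]>>COC[C@@:1]1(C(=O)OC)[C:3](C(F)(F)F)=[N:6][O:7][CH2:9]1`. The step drawn here, read from left to right, is a 1,3-dipolar cycloaddition of a nitrile oxide to an alkene.

Which bonds change? C3-C1 and O7-C9 are the new bonds, and C1-C9 drops to a single bond. The product holds a ring of five atoms: C1, C3, N6, O7 and C9.

How hard and how rewarding should this step be, judged from the structures alone? The forecaster reasoned that the two groups on C1 would stand next to the incoming C3 and raise the barrier. The forecaster judged both partners to be electron-poor. It expected mediocre orbital matching between them. The forecaster reasoned that distortion and the gain of two sigma bonds should govern the step more than charge transfer. The forecaster also reasoned that trading the carbon-carbon pi bond and the nitrile oxide triple bond for two sigma bonds and a carbon-nitrogen double bond should make the step run downhill. It expected the new quaternary centre at C1 and the lost conjugation between ester and alkene to trim that gain.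

How high is the barrier, then? Energies are given in electronic energy at ωB97M-V/def2-TZVP//B3LYP-D3(BJ)/def2-SVP in the gas phase, unless something else is named, and a barrier is counted from the separated molecules. The calculation finds a barrier in electronic energy above the separated molecules at ωB97M-V/def2-TZVP//B3LYP-D3(BJ)/def2-SVP in the gas phase that comes to 12.0 kcal/mol. The blind forecast of 14.0 kcal/mol for the barrier in electronic energy above the separated molecules at ωB97M-V/def2-TZVP//B3LYP-D3(BJ)/def2-SVP in the gas phase was 2.0 kcal/mol too high, which counts as a hit.

From where is that climb counted? The two partners can also start from the complex they form at the reactant end of the path. Counted from there, the saddle point has a barrier in electronic energy above the complex of the two partners at ωB97M-V/def2-TZVP//B3LYP-D3(BJ)/def2-SVP in the gas phase that comes to 16.1 kcal/mol. Counted from the complex of the two partners the barrier in electronic energy at B3LYP-D3(BJ)/def2-SVP in the gas phase is 7.6 kcal/mol higher than counted from the separated molecules. The depth of the complex is no sharp number here: in a double-zeta basis close partners borrow each other's basis functions, and that lowers both the complex and the transition state by a few kcal/mol against the separated molecules.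

What happens when the geometries stay and the level changes? On the geometries optimised at B3LYP-D3(BJ)/def2-SVP, the saddle point's and those of the minima on both sides, the barrier in electronic energy above the separated molecules in the gas phase comes to 6.6 kcal/mol at B3LYP-D3(BJ)/def2-SVP, 7.7 kcal/mol at PBE0-D3(BJ)/def2-SVP, 11.5 kcal/mol at PBE0-D3(BJ)/def2-TZVP, 10.5 kcal/mol at ωB97X-D/def2-SVP and 12.0 kcal/mol at ωB97M-V/def2-TZVP. Three shifts are measured from the level of the geometries. Going from B3LYP-D3(BJ)/def2-SVP to PBE0-D3(BJ)/def2-SVP//B3LYP-D3(BJ)/def2-SVP, in electronic energy in the gas phase, raises the barrier, counted from the separated molecules, by 1.1 kcal/mol. Likewise, going from B3LYP-D3(BJ)/def2-SVP to PBE0-D3(BJ)/def2-TZVP//B3LYP-D3(BJ)/def2-SVP, in electronic energy in the gas phase, raises the barrier, counted from the separated molecules, by 4.9 kcal/mol. In the same way, going from B3LYP-D3(BJ)/def2-SVP to ωB97X-D/def2-SVP//B3LYP-D3(BJ)/def2-SVP, in electronic energy in the gas phase, raises the barrier, counted from the separated molecules, by 3.9 kcal/mol.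

Where does the step lead? The path has a -46.7 kcal/mol reaction energy in electronic energy between the minima at the two ends of the path at ωB97M-V/def2-TZVP//B3LYP-D3(BJ)/def2-SVP in the gas phase. The same minima show a -38.2 kcal/mol reaction energy in electronic energy between the minima at the two ends of the path at B3LYP-D3(BJ)/def2-SVP in the gas phase. The two sides have a -52.6 kcal/mol reaction energy in electronic energy between the separate, relaxed molecules of the two sides at ωB97M-V/def2-TZVP//B3LYP-D3(BJ)/def2-SVP in the gas phase. The blind forecast of -46.0 kcal/mol for the reaction energy in electronic energy between the separate, relaxed molecules of the two sides at ωB97M-V/def2-TZVP//B3LYP-D3(BJ)/def2-SVP in the gas phase was 6.6 kcal/mol too high.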